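`C[C@H:8]1[S:9][CH:7]=[C:2]1c1ccco1>>C/[CH:8]=[C:2](\c1ccco1)[CH:7]=[S:9]`

`CCC(=O)[C:2]1=[CH:7][S:9][C@H:8]1C>>CCC(=O)/[C:2]([CH:7]=[S:9])=[CH:8]\C`

As drawn, from left to right, either reaction is a four-electron ring opening of a 2H-thiete.

The single change between the two structures is the group on C2: a furan ring joined through the carbon next to its oxygen in the 2-furyl member, a propanoyl group joined through its carbonyl carbon in the propanoyl member. Each reactant is a four-membered ring of three carbons and one sulfur, with one double bond in the ring. Going round it, C2 is double-bonded to C7, C7 carries a hydrogen and is joined to S9, S9 is joined to C8, and C8, which carries a methyl group and a hydrogen, is joined back to C2. In both reactions S9-C8 breaks, and that is the one bond drawn as breaking. C7-C2 drops to a single bond, S9-C7 rises to a double bond, and C2-C8 rises to a double bond. The changed group sits on C2, an atom that keeps all its neighbours, and C2 stands next to C8, the atom that loses its bond to sulfur. Each product is an open-chain thioaldehyde: C7 carries the hydrogen and the double bond to S9, and C2, bearing the changed group, is double-bonded to C8, which keeps its methyl group.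

The geometries come from B3LYP-D3(BJ)/def2-SVP for both kinds of energy, the harmonic frequencies from the same level; the numbers compared are barriers at B3LYP-D3(BJ)/def2-SVP in the gas phase; gaps of 1.0 kcal/mol or less are left uncalled; the two barriers have the same kind of zero: the reactant at its lowest located minimum; the zero-point-corrected energy is the electronic energy plus the zero-point energy of the harmonic vibrations.

In electronic energy the barrier is 21.7 kcal/mol for the 2-furyl member and 20.3 kcal/mol for the propanoyl member: the propanoyl member has the lower barrier, by 1.4 kcal/mol.

In the zero-point-corrected energy the calculation gives 20.3 kcal/mol for the 2-furyl member and 19.0 kcal/mol for the propanoyl member; the propanoyl member's is the lower by 1.3 kcal/mol.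

With the change of the kind of energy the 2-furyl member's barrier moves by -1.4 kcal/mol and the propanoyl member's by -1.3 kcal/mol; with its sign, as the propanoyl member's barrier less the 2-furyl member's, the gap reads -1.4 kcal/mol and then -1.3 kcal/mol: a move of 0.1 kcal/mol.

Across 54 counted pairs of 45 reactions in this class, the sizes of the moves have these medians: 0.9 kcal/mol for a barrier, 0.1 kcal/mol for a gap; for eight of ten gaps the move is 0.4 kcal/mol or less; counted over the 37 pairs whose gap is called in electronic energy: the same order in the zero-point-corrected energy in 37, the other order in none, too close to call in none; the count takes in this pair too.

As for a further pair of this class, the gap in electronic energy carries over to the zero-point-corrected energy as it is, within 0.4 kcal/mol in eight cases of ten; against a gap's 0.1 kcal/mol, a barrier's own median move is 0.9 kcal/mol: twice as much or more; these numbers are on the change of the kind of energy alone, not on how true the harmonic treatment is.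

This pair's own move of the gap, 0.1 kcal/mol, lies within the 0.4 kcal/mol that covers eight cases of ten; and the order stands: the lower barrier is the propanoyl member's in electronic energy and in the zero-point-corrected energy.

How often such an estimate holds was counted on some computed cases of the class; for further cases it may hold less often.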